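I start with the drawn step: `C1CC[S:9]C1.COC(=O)[CH2:8][Br:5]>>COC(=O)[CH2:8][S+:9]1CCCC1.[Br-:5]`. The first partner is a saturated ring of five atoms, four carbons and one sulfur. S9 is that sulfur, with a ring carbon on each side. The second partner is a small ester. Its C8 carries two hydrogens, Br5 and the ester group. So S9-C8 forms and C8-Br5 breaks. S9 goes from neutral to formally positive, and Br5 leaves as an anion.

As drawn, from left to right, this step is a bimolecular alkylation of a sulfide by an alkyl halide to a sulfonium salt.

The forecaster reasoned that the ester carbonyl would make C8 unusually reactive toward a soft nucleophile. It reasoned that bromide would be a good leaving group. It reasoned that two hydrogens beside the ester would leave the backside open. It thought that the ring sulfur would be a fairly nucleophilic center. The forecaster judged that these features would favour the attack. The forecaster argued that the reaction energy would trade a strong carbon-bromine bond for a weaker carbon-sulfur bond. It expected charge separation to cost energy that the medium would only partly repay. It expected the carbon next to the ester to weaken the new sulfonium bond slightly. It expected the products to end below the reactants.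

Now I need numbers, and a convention for them. Barriers are counted from the separated molecules; the geometries were optimised in that medium too; unless something else is named they are given in electronic energy, in a conductor-like polarizable continuum model of acetonitrile, at ωB97M-V/def2-TZVP//B3LYP-D3(BJ)/ma-def2-SVP (with p functions on hydrogen).

How high is the climb? The calculation gives a 14.3 kcal/mol barrier in electronic energy above the separated molecules at ωB97M-V/def2-TZVP//B3LYP-D3(BJ)/ma-def2-SVP (with p functions on hydrogen) in a conductor-like polarizable continuum model of acetonitrile. The blind forecast of 15.0 kcal/mol for the barrier in electronic energy above the separated molecules at ωB97M-V/def2-TZVP//B3LYP-D3(BJ)/ma-def2-SVP (with p functions on hydrogen) in a conductor-like polarizable continuum model of acetonitrile came out 0.7 kcal/mol too high, which counts as a hit.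

That figure is the bare electronic energy. I commit to it as my base and move up through the kinds of energy, one at a time.

Zero-point energy is the vibrational energy that a molecule keeps even at absolute zero. With that term included, I have a 14.9 kcal/mol barrier in electronic energy with zero-point energy above the separated molecules at ωB97M-V/def2-TZVP//B3LYP-D3(BJ)/ma-def2-SVP (with p functions on hydrogen) in a conductor-like polarizable continuum model of acetonitrile. Enthalpy is my next stop, and there I find a 15.0 kcal/mol barrier in enthalpy above the separated molecules at ωB97M-V/def2-TZVP//B3LYP-D3(BJ)/ma-def2-SVP (with p functions on hydrogen) in a conductor-like polarizable continuum model of acetonitrile.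

The harmonic treatment yields a 26.2 kcal/mol barrier in free energy (harmonic, 1 atm) above the separated molecules at ωB97M-V/def2-TZVP//B3LYP-D3(BJ)/ma-def2-SVP (with p functions on hydrogen) in a conductor-like polarizable continuum model of acetonitrile. I switch the standard state and note a 24.3 kcal/mol barrier in free energy (harmonic, 1 M) above the separated molecules at ωB97M-V/def2-TZVP//B3LYP-D3(BJ)/ma-def2-SVP (with p functions on hydrogen) in a conductor-like polarizable continuum model of acetonitrile.

Now the low modes. Treated after Grimme, they give a 27.2 kcal/mol barrier in free energy (low modes after Grimme, 1 atm) above the separated molecules at ωB97M-V/def2-TZVP//B3LYP-D3(BJ)/ma-def2-SVP (with p functions on hydrogen) in a conductor-like polarizable continuum model of acetonitrile. I switch the standard state once again and write down a 25.3 kcal/mol barrier in free energy (low modes after Grimme, 1 M) above the separated molecules at ωB97M-V/def2-TZVP//B3LYP-D3(BJ)/ma-def2-SVP (with p functions on hydrogen) in a conductor-like polarizable continuum model of acetonitrile.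

That settles the kinds of energy. I keep the geometries fixed and change only the method. The barrier in electronic energy above the separated molecules in a conductor-like polarizable continuum model of acetonitrile, always with the saddle point and the minima on both sides as optimised at B3LYP-D3(BJ)/ma-def2-SVP (with p functions on hydrogen), comes to 6.1 kcal/mol at B3LYP-D3(BJ)/ma-def2-SVP (with p functions on hydrogen), 6.1 kcal/mol at B3LYP-D3(BJ)/def2-TZVP, 9.3 kcal/mol at PBE0-D3(BJ)/def2-TZVP, 15.0 kcal/mol at ωB97X-D/def2-TZVP and 14.3 kcal/mol at ωB97M-V/def2-TZVP.

The medium is the last thing I vary. Going from the gas phase to a conductor-like polarizable continuum model of dichloromethane at B3LYP-D3(BJ)/ma-def2-SVP (with p functions on hydrogen), both on the geometries optimised in a conductor-like polarizable continuum model of acetonitrile, in electronic energy, lowers the barrier, counted from the separated molecules, by 5.4 kcal/mol. I repeat the comparison, and going from the gas phase to a conductor-like polarizable continuum model of acetonitrile at B3LYP-D3(BJ)/ma-def2-SVP (with p functions on hydrogen), both on the geometries optimised in a conductor-like polarizable continuum model of acetonitrile, in electronic energy, lowers the barrier, counted from the separated molecules, by 6.2 kcal/mol. One further continuum completes my list: going from the gas phase to a conductor-like polarizable continuum model of water at B3LYP-D3(BJ)/ma-def2-SVP (with p functions on hydrogen), both on the geometries optimised in a conductor-like polarizable continuum model of acetonitrile, in electronic energy, lowers the barrier, counted from the separated molecules, by 6.3 kcal/mol.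

Where does the step lead? The step ends with a reaction energy in electronic energy between the separate, relaxed molecules of the two sides at ωB97M-V/def2-TZVP//B3LYP-D3(BJ)/ma-def2-SVP (with p functions on hydrogen) in a conductor-like polarizable continuum model of acetonitrile that comes to -6.7 kcal/mol. The blind forecast of -6.0 kcal/mol for the reaction energy in electronic energy between the separate, relaxed molecules of the two sides at ωB97M-V/def2-TZVP//B3LYP-D3(BJ)/ma-def2-SVP (with p functions on hydrogen) in a conductor-like polarizable continuum model of acetonitrile came out 0.7 kcal/mol too high, which counts as a hit. The path itself has a reaction energy in electronic energy between the minima at the two ends of the path at ωB97M-V/def2-TZVP//B3LYP-D3(BJ)/ma-def2-SVP (with p functions on hydrogen) in a conductor-like polarizable continuum model of acetonitrile that comes to -9.5 kcal/mol. The same minima show a reaction energy in electronic energy between the minima at the two ends of the path at B3LYP-D3(BJ)/ma-def2-SVP (with p functions on hydrogen) in a conductor-like polarizable continuum model of acetonitrile that comes to -10.3 kcal/mol.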